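Nitrone step, notes for later. Start at the reactant end of the path, with two separate molecules and no bond yet between them. Whole step as drawn: `C1CC1[N+:9](=[CH2:1])[O-:5].CO/[CH:4]=[CH:2]/C>>CO[C@@H:4]1[O:5][N:9](C2CC2)[CH2:1][C@H:2]1C`. As drawn, from left to right, this step is a 1,3-dipolar cycloaddition of a nitrone to an alkene.

Left partner: `C1CC1[N+:9](=[CH2:1])[O-:5]`. N9 carries the formal positive charge and the cyclopropyl group. It has a double bond to the methylene carbon C1 and a single bond to O5, and O5 carries the formal negative charge. So the atoms that react on this side are the chain C1, N9, O5, with C1 and O5 as its two ends. Right partner: `CO/[CH:4]=[CH:2]/C`. C2 and C4 share the double bond. C4 holds the methoxy group and C2 holds the methyl group.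

Now the far side of the arrow: `CO[C@@H:4]1[O:5][N:9](C2CC2)[CH2:1][C@H:2]1C`. The product holds a five-membered ring. Reading round it from C4 gives O5, N9, C1, C2 and back to C4. The cyclopropyl group stays on N9, the methoxy group on C4 and the methyl group on C2. Two bonds form, C1-C2 and O5-C4. C1-N9 drops to a single bond, and so does C2-C4. N9-O5 is drawn single on both sides of the arrow. Both formal charges are gone on the right. The transition state is the exo one, with the methyl group as reference, and its reacting atoms form a ring of five.

What the drawing leaves open is the path itself, so two notes on terms go here. Energies are given in electronic energy at B3LYP-D3(BJ)/def2-SVP in the gas phase and a barrier is counted from the complex of the two partners, unless something else is named. By bond order is meant the Wiberg bond order in the IAO basis.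

The atoms to watch are the pairs C1 with C2 and O5 with C4. The point at 3% of the stretch of the path in which the bonds change has an electronic energy at B3LYP-D3(BJ)/def2-SVP in the gas phase of 5.6 kcal/mol above the complex of the two partners, with 2.69 Å for C1-C2 (bond order 0.06), 2.60 Å for O5-C4 (0.05).

Where does the transition state lie? 43% of the stretch of the path in which the bonds change lies before the transition state. How high does it stand? The calculation gives a 14.7 kcal/mol barrier above the complex of the two partners, in electronic energy at B3LYP-D3(BJ)/def2-SVP in the gas phase. Right beside it stands a 19.2 kcal/mol barrier above the complex of the two partners, in electronic energy at ωB97M-V/def2-TZVP//B3LYP-D3(BJ)/def2-SVP in the gas phase.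

What kind of saddle point is it, early or late? At the transition state the two forming bonds stand, on average, at 37% of their change in bond order; under 40% counts as early and over 60% as late, so it is early; the per cent of the stretch measures something else, the place on the way. Along the path the bonds change in one stage.

Then the same pairs again, C1 with C2 and O5 with C4. The point at 76% of the stretch of the path in which the bonds change has an electronic energy at B3LYP-D3(BJ)/def2-SVP in the gas phase of 1.9 kcal/mol below the complex of the two partners, with 1.65 Å for C1-C2 (bond order 0.88), 1.91 Å for O5-C4 (0.62).

At 76% of that stretch the path is not yet at its end: the energy there lies 24.0 kcal/mol above the minimum at the product end of the path. The whole step has a reaction energy that comes to -25.9 kcal/mol between the minima at the two ends of the path, in electronic energy at B3LYP-D3(BJ)/def2-SVP in the gas phase.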